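The forecaster could see the two drawn molecules, the product, and which bonds change. It could see no energy, no length and no bond order. The reaction reads `C[CH:7]=O.[H]/[N:1]=[N:3]/[N:6]=[CH2:2]>>[H]/[N:1]=[N+:3](/[NH:6][CH2-:2])[C:7](C)=O`. To name the two molecules: partner A is `[H]/[N:1]=[N:3]/[N:6]=[CH2:2]`, which bears N1, C2, N3 and N6, and partner B is `C[CH:7]=O`, which bears C7 and H7.

What must happen can be read off the drawing. The aldehyde hydrogen H7 leaves C7, so C7-H7 breaks. The bond C7-N3 forms, and H7-N6 forms on the neighbouring nitrogen. In the product as drawn, N3 bears a positive formal charge and C2 a negative one, and C2 carries only hydrogens besides N6.

How high did the forecaster think the climb would be? The forecaster reasoned that separating charge with no surrounding medium should be costly. It reasoned that the carbanion carbon would have no group to help it. The forecaster judged the aldehyde carbon-hydrogen bond to be strong, and it thought N6 would be a reluctant acceptor for the hydrogen. The forecaster pictured C7, H7, N6 and N3 in a four-membered arrangement that should be awkward to reach. From all this it expected a high barrier.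

What did it think of the saddle point? The forecaster reasoned that a step ending in an expensive product should have a late transition state. It expected the hydrogen to be mostly handed over to N6, and it expected the carbon-nitrogen bond to be fairly short though not yet at its final length.

Now the optimised saddle point, beginning with the hydrogen. It starts from C7-H7 measuring 1.12 Å at the reactant end of the path. At the top of the path the structure has C7-H7 measuring 1.59 Å at the transition state and H7-N6 measuring 1.41 Å. The forecast of 1.35 Å for H7-N6 came out 0.06 Å too short, which counts as a hit.

The carbon-nitrogen contact comes next. The calculation finds C7-N3 measuring 1.52 Å, on the way to C7-N3 measuring 1.42 Å at the product end of the path. On this distance, the blind forecast of 1.75 Å for C7-N3 at the transition state came out 0.23 Å too long.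

Which motion carries the system over the top? The saddle point has a single imaginary frequency of 1453i cm-1. Within that mode, H7-N6 makes up 61% of the stretching of the three forming and breaking bonds in the imaginary mode, and C7-N3 makes up 0% of the stretching of the three forming and breaking bonds in the imaginary mode.

How far have the bonds come? One convention is needed: by bond order is meant the Wiberg bond order in the IAO basis, by charge the IAO charge, at B3LYP-D3(BJ)/def2-SVP. Counted that way, C7-N3 has covered 77% of the way to its product bond order at the transition state, while H7-N6 has covered 43% of the way to its product bond order. For the bond that is given up, C7-H7 has covered 70% of the way to its product bond order. Over the set, on average the three forming and breaking bonds stand at 64% of their change in bond order. As to where the saddle point lies, the blind forecast that the transition state would be late holds: the transition state is late.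

What does it cost to get there? A word on the energies: what follows is electronic energy at ωB97M-V/def2-TZVP on geometries from B3LYP-D3(BJ)/def2-SVP in the gas phase wherever nothing else is named, with each barrier counted from the separated molecules. Splitting the climb between the two molecules, the 13.2 kcal/mol of electronic energy to distort partner A, the 50.7 kcal/mol of electronic energy to distort partner B and the electronic interaction energy of -18.9 kcal/mol between them add up to the barrier of 45.0 kcal/mol in electronic energy above the separated molecules at B3LYP-D3(BJ)/def2-SVP in the gas phase. Between the two costs of deformation, the electronic distortion energy of partner B at B3LYP-D3(BJ)/def2-SVP in the gas phase, 50.7 kcal/mol, is larger than that of partner A, 13.2 kcal/mol.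

With other functionals on the same geometries the height changes. One of them yields a barrier of 55.0 kcal/mol in electronic energy above the separated molecules at M06-2X/def2-TZVP//B3LYP-D3(BJ)/def2-SVP in the gas phase. The reference treatment arrives at a barrier of 58.5 kcal/mol in electronic energy above the separated molecules at ωB97M-V/def2-TZVP//B3LYP-D3(BJ)/def2-SVP in the gas phase. Against that value, the blind forecast of 45.0 kcal/mol for the barrier in electronic energy above the separated molecules at ωB97M-V/def2-TZVP//B3LYP-D3(BJ)/def2-SVP in the gas phase came out 13.5 kcal/mol too low.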